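Notes on one step, for rereading later: `C[C@@H](C(=O)c1ccc(Cl)cc1)[C@H](C(=O)O)[N@@H+:10]([C@@H](C)c1ccccc1)[C@@:7](C)(Oc1ccccc1)[O-:11].c1cc[c:9](=[O:4])[nH:3]c1>>c1c([C@@H]([N:10]([C@:7]([OH:11])(Oc2ccccc2)C)[C@H]([C@@H](C)C(=O)c2ccc(Cl)cc2)C(O)=O)C)cccc1.[OH:4][c:9]1cccc[n:3]1`.

The forecaster thought the pyridone would work as a shuttle for two protons. It reasoned that N3-H3 would reach toward O11 and that O4 would take up H10.

The step is a proton relay via 2-pyridone that turns a zwitterionic tetrahedral adduct into the neutral form.

Reading the drawing myself: in the substrate N10 carries H10 and a positive charge, and O11 on C7 carries a negative charge. C7 also bears a methyl group and a phenoxy group. In the pyridone H3 is on N3, and O4 is double-bonded to C9. Two bonds form, O11-H3 and H10-O4, and two break, N10-H10 and N3-H3. In the products N10 is neutral, O11 is a hydroxyl oxygen on C7, and the ring carries the former H10 on O4 and no hydrogen on N3.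

The forecaster reasoned that a charge-separated adduct would be poorly stabilised in the gas phase. It concluded that collapsing the charges should be strongly downhill. The forecaster argued that such a step should have an early, low barrier. It thought the cyclic arrangement would hold both proton pairs close, so that only minor motion of the heavy atoms should be needed. The forecaster expected the electronic barrier to be small, and it expected the loss of zero-point energy in the two stretching modes to bring the free-energy barrier down further.

The forecaster expected H3 to move first, since the alkoxide oxygen O11 should be by far the strongest base present. It expected the two transfers to be concerted but asynchronous. It pictured H3 largely on O11 in the transition structure, with O11-H3 only somewhat beyond a normal hydroxyl length. It reasoned that the charge growing on O4 would then pull H10 from N10. The forecaster expected N10-H10 to be moderately stretched beyond its normal length, since the ammonium centre should be the later partner in the relay.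

Now the calculation.

The coordinates and energies were produced by OrbMol v2, a neural network potential.

In these notes, the zero is the reactant-side minimum, in gas-phase free energy (low modes treated after Grimme, 1 atm and 298 K); at the reactant end the molecules lie together as a single complex.

The balance of the step is a reaction energy of -6.8 kcal/mol, from start to end of the path, the products staying together as one complex.

The saddle point gives a 2.2 kcal/mol barrier. The barrier counts from a single arrangement and conformer of the partners, and a lower one may exist.

The blind forecast of 3.0 kcal/mol for the barrier proved 0.8 kcal/mol too high.

Turning to geometry, the two bonds that break show N10-H10 at 1.04 Å in the path's first minimum and N3-H3 measuring 1.05 Å at the reactant end. The two that form show O11-H3 measuring 0.98 Å at the product end and H10-O4 measuring 0.98 Å at the path's product end.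

Wiberg bond orders were computed with GFN2-xTB.

At the transition state the computation yields O11-H3 with a bond order of 0.51 at the saddle point and N3-H3 with a bond order of 0.36. Around H10 the picture has H10-O4 with a bond order of 0.12 and N10-H10 with a bond order of 0.76. Around C7 and C9 the structure shows C7-O11 with a bond order of 1.12, N10-C7 with a bond order of 0.81 and O4-C9 with a bond order of 1.41.

Lengths at that same saddle point come next. Around H3 the structure has N3-H3 at 1.35 Å at the transition state and O11-H3 measuring 1.16 Å in the transition state. The forecast of 1.12 Å for O11-H3 ended up 0.04 Å too short.

Around H10 the optimised geometry gives H10-O4 at 1.64 Å at the saddle and N10-H10 measuring 1.07 Å in the transition state. The guess of 1.22 Å for N10-H10 turned out 0.15 Å too long. The potential approximates ωB97M-V in def2-TZVPD. To match DFT on similar steps, the energy of the saddle point was lowered by three tenths of a kcal/mol. A hydrogen bond that is not drawn joins the former H10 to a hydroxyl oxygen of the substrate at the end.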